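`CC[CH2:1][c:6]1[n:5][o:4][c:3](=O)[o:7]1>>CC[CH2:1][N:5]=[C:6]=[O:7].O=[C:3]=[O:4]`

`C[CH2:1][c:6]1[n:5][o:4][c:3](=O)[o:7]1>>C[CH2:1][N:5]=[C:6]=[O:7].O=[C:3]=[O:4]`

As drawn, from left to right, either reaction is a loss of carbon dioxide from a dioxazolone to an isocyanate (the Lossen type).

The single change between the two structures is the group on C6: a propyl group in the propyl member, an ethyl group in the ethyl member. Each reactant is a five-membered dioxazolone ring carrying this group. The ring runs through C6, N5, O4, C3 and O7 and closes back on C6, and C3 also bears a carbonyl oxygen outside the ring. In both members the C1-N5 bond forms, while C1-C6, N5-O4 and C3-O7 break. C1 is the methylene carbon that attaches the group to C6, an atom that loses a bond. The two groups differ by one methylene unit in the chain beyond C1, where no bond forms or breaks. C6-O7 and O4-C3 each rise to a double bond. The products are carbon dioxide, built from C3, O4 and the carbonyl oxygen, and an isocyanate, in which C1 is bonded to N5 and the group stays intact.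

At 1.0 kcal/mol or less a gap counts as too close to call; the two barriers have the same kind of zero: the reactant at its lowest located minimum; one set of geometries, from B3LYP-D3(BJ)/def2-SVP, serves both levels; every barrier below is an electronic energy in the gas phase. At B3LYP-D3(BJ)/def2-SVP one finds a barrier of 39.2 kcal/mol for the propyl member and of 38.5 kcal/mol for the ethyl member: 0.7 kcal/mol apart, and so too close to call. The propyl member's barrier stands at 43.2 kcal/mol and the ethyl member's at 42.1 kcal/mol at ωB97M-V/def2-TZVP; the gap is 1.1 kcal/mol, and the lower barrier is the ethyl member's. The change from B3LYP-D3(BJ)/def2-SVP to ωB97M-V/def2-TZVP moves the propyl member's barrier by +4.0 kcal/mol and the ethyl member's by +3.6 kcal/mol: the gap (the ethyl member's barrier less the propyl member's) goes from -0.7 kcal/mol to -1.1 kcal/mol and so moves by 0.4 kcal/mol. Among 269 counted pairs that 190 reactions of the class form, 3.3 kcal/mol is the median size of a barrier's move and 0.3 kcal/mol that of a gap's; eight of ten gaps move by 0.7 kcal/mol or less; among the 63 pairs with a called gap at B3LYP-D3(BJ)/def2-SVP the order is the same at ωB97M-V/def2-TZVP for 34, the other way round for 1 and too close to call for 28; this pair is among those counted. With a further pair of the class in view, the estimate of the gap at ωB97M-V/def2-TZVP is the gap at B3LYP-D3(BJ)/def2-SVP, to within 0.7 kcal/mol in eight cases of ten; a single barrier is another matter: its median move, 3.3 kcal/mol, is at least twice the gap's, 0.3 kcal/mol; what is counted is what the change of level does to a pair's gap, not the error of either level. This pair's gap moves by 0.4 kcal/mol, within the allowance of 0.7 kcal/mol; too close to call at B3LYP-D3(BJ)/def2-SVP, the pair's order is called at ωB97M-V/def2-TZVP: the ethyl member has the lower barrier.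

How often such an estimate holds was counted on some computed cases of the class; for further cases it may hold less often.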